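The forecaster could see the two drawn structures, the list of bonds that change and the kind of barrier asked for; it could see no energy, no length and no bond order from the calculation. The reactant `C#C[C:3]1=[CH:2][CH:4]=[CH:8]C[CH2:1]1` is a six-membered ring with an ethynyl group on C3. Its two double bonds are drawn as C3-C2 and C4-C8, joined through the single bond C2-C4. C1 is a saturated ring carbon next to C3 and carries H1. In the product `C#C[C:3]1=[CH:1]C[CH2:8][CH:4]=[CH:2]1` the same hydrogen stands on C8. On the way the H1-C1 bond breaks and the H1-C8 bond forms. C1-C3 rises to a double bond, C2-C4 rises to a double bond, C3-C2 drops to a single bond, and C4-C8 drops to a single bond. The carbon skeleton and the ethynyl group are drawn alike on both sides.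

The forecaster reasoned that the step is a thermal shift of a hydrogen from one end of a five-carbon conjugated unit to the other. It pictured the migrating hydrogen bridging C1 and C8 at the saddle point. The forecaster argued that the ring already keeps the two ends close, so that it expected no extra cost beyond that of an open chain. The forecaster judged that the ethynyl group is conjugated with the diene on both sides of the reaction, and it reasoned that the group would give the transition state no special stabilisation. The barrier was therefore expected to be that of an ordinary, unperturbed hydrogen shift of this kind. The forecaster thought that the reaction should be close to thermoneutral and the framework symmetric apart from the substituent. The hydrogen should then lie about midway between C1 and C8, with both partial bonds stretched alike, and the transition state was expected to be central.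

The geometry comes first. The bond to be broken starts with H1-C1 measuring 1.11 Å at the reactant end of the path, and the optimised saddle point has H1-C1 measuring 1.52 Å at the transition state. For this breaking bond, the forecast of 1.43 Å for H1-C1 is 0.09 Å shorter than the calculated value and counts as a hit. The new bond appears at the same point with H1-C8 measuring 1.50 Å, on its way to H1-C8 measuring 1.11 Å at the product end of the path. The blind forecast of 1.43 Å for H1-C8 at the transition state is 0.07 Å shorter than the calculated value and counts as a hit.

How far each bond has come is read from bond orders, and here charges are IAO charges and bond orders are Wiberg bond orders in the IAO basis, at B3LYP-D3(BJ)/def2-SVP. The hydrogen is tied to its two carbons by an H1-C1 bond order of 0.43 at the transition state and an H1-C8 bond order of 0.44. Around the carbon chain the calculation finds a C1-C3 bond order of 1.33, a C3-C2 bond order of 1.36 and a C4-C8 bond order of 1.37, while the middle bond shows a C2-C4 bond order of 1.48. In terms of progress, H1-C1 has made 54% of its change in bond order, and H1-C8 has made 48% of its change in bond order. The same analysis yields a synchronicity of 0.94 at the transition state, and along the path H1-C1 and H1-C8 change together. As to where the saddle point lies on the path, the blind forecast that the transition state would be central holds: the saddle point is central.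

The energies remain, with this convention: unless something else is named, an energy here is an electronic energy at ωB97M-V/def2-TZVP on geometries from B3LYP-D3(BJ)/def2-SVP in the gas phase, and a barrier is counted from the reactant at its lowest located minimum. The two sides of the reaction are separated by a 1.3 kcal/mol reaction energy in electronic energy between the separate, relaxed molecules of the two sides at ωB97M-V/def2-TZVP//B3LYP-D3(BJ)/def2-SVP in the gas phase. The medium was varied as well: going from the gas phase to a conductor-like polarizable continuum model of toluene at B3LYP-D3(BJ)/def2-SVP, in electronic energy, moves the barrier, counted from the reactant at its lowest located minimum, by 0.0 kcal/mol, which counts as about the same. The height of the saddle point comes out as a barrier of 45.4 kcal/mol in electronic energy above the reactant at its lowest located minimum at ωB97M-V/def2-TZVP//B3LYP-D3(BJ)/def2-SVP in the gas phase. On this height, the blind forecast of 36.0 kcal/mol for the barrier in electronic energy above the reactant at its lowest located minimum at ωB97M-V/def2-TZVP//B3LYP-D3(BJ)/def2-SVP in the gas phase lies 9.4 kcal/mol under the calculated value.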